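Groups first, as drawn. In `COC/[C:8](C)=[S+:6]/[O-:1]` the carbon C8 carries a methyl group and a methoxymethyl group and is double-bonded to S6, which bears a formal positive charge and is bonded to O1, the atom with the formal negative charge. In `C[C:2]#[C:5]Br` the triple bond runs between C2, which carries a methyl group, and C5, which carries bromine. The product side is `COC[C@@:8]1(C)[S:6][O:1][C:2](C)=[C:5]1Br`. As drawn, from left to right, this step is a 1,3-dipolar cycloaddition of a sulfine (a thiocarbonyl oxide) to an alkyne. This sulfine has two forms, and this step starts from the one with the larger group on carbon across from the oxygen; its barrier and reaction energy count from that form alone.

Two bonds form: C8-C5 joins the sulfine carbon to the bromine-bearing alkyne carbon, and O1-C2 joins the oxygen to the methyl-bearing alkyne carbon. C8-S6 drops to a single bond, and C5-C2 drops from a triple to a double bond. The product has a five-membered ring made up of C8, S6, O1, C2 and C5, and it carries no formal charges. C8 is a stereocentre in the product, drawn with one configuration.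

Each barrier stands above the separated molecules; the structures are the gas-phase ones throughout, and a solvent model is laid on them in single-point calculations; the level is B3LYP-D3(BJ)/def2-SVP throughout, and the kind of energy is electronic. This step has a barrier of 11.9 kcal/mol in the gas phase and one of 13.8 kcal/mol in a conductor-like polarizable continuum model of toluene: a change of +1.9 kcal/mol. In the class as counted, 695 steps, the shifts centre on a median of +1.7 kcal/mol, with eight of ten inside +0.9 kcal/mol to +2.3 kcal/mol; this step is one of the counted; it lies within that span. Where a further step of this class comes in, the barrier in the gas phase plus 1.7 kcal/mol serves as the estimate of the one in the conductor-like model of toluene, in most cases within 0.8 kcal/mol (so far does the span reach from its median); that margin is on the change of medium alone. This step's barrier by the rule is 11.9 kcal/mol plus 1.7 kcal/mol, which is 13.6 kcal/mol; the barrier computed in the conductor-like model of toluene is 13.8 kcal/mol, and that leaves 0.2 kcal/mol, inside the margin; had nothing been added, 1.9 kcal/mol would lie between the two.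

How often such an estimate holds was counted on some computed cases of the class; for further cases it may hold less often.

The def2-SVP basis is too small for the bonds of oxidised sulfur. This step's gas-phase barrier is better taken from ωB97M-V/def2-TZVP, which on the same geometries gives 22.2 kcal/mol.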